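`[CH2:8]=[O+:5][O-:1].C[C:6]1=[CH:2]CCCC1=O>>C[C@@:6]12C(=O)CCC[C@@H:2]1[CH2:8][O:5][O:1]2`

`[CH2:8]=[O+:5][O-:1].O=C1CCC[CH:2]=[C:6]1F>>O=C1CCC[C@@H:2]2[CH2:8][O:5][O:1][C@:6]12F`

One class holds both reactions shown: taken from left to right as drawn, either one is a 1,3-dipolar cycloaddition of a carbonyl oxide to an alkene.

The single change between the two reactions is the group on C6: the methyl member carries a methyl group there, the fluoro member a fluorine atom. On the left-hand side of each reaction stand two molecules. One, in both members, is the carbonyl oxide, a chain of C8, O5 and O1 with a formal positive charge on O5 and a formal negative charge on O1. The other is a six-membered cyclic ketone with the ring double bond C2-C6. On the right-hand side of each reaction stands one molecule, in which the six-membered ring of the ketone shares an edge with a new five-membered ring that holds two neighbouring oxygen atoms. Two bonds form in both members: C8-C2 and O1-C6. C2-C6 drops to a single bond, C8-O5 drops to a single bond, and the formal charges on O5 and O1 are gone. The changed group sits on one of the atoms whose bonds change. On the left-hand side C6 bears it as an alkene carbon, double-bonded to C2; on the right-hand side C6 bears it as a ring-fusion carbon, singly bonded to C2 and carrying the new bond to O1.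

Which member has the lower, that is the more negative, reaction energy is said only for differences above 1.0 kcal/mol; right-hand side less left-hand side, taken between the separate, relaxed molecules of the two sides: that is either member's reaction energy; the structures of reactants and products were optimised once, at B3LYP-D3(BJ)/def2-SVP, and their harmonic frequencies come from that level too; neither the level nor the medium changes: each number is a reaction energy at B3LYP-D3(BJ)/def2-SVP in the gas phase; in the free energies the temperature is 298.15 K and each molecule is an ideal gas at 1 atm; where two molecules become one, the free motion of two is traded for vibration in one, and the entropy so lost puts the reaction energy in free energy above the electronic one.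

The methyl member has a reaction energy of -60.4 kcal/mol in electronic energy, the fluoro member one of -69.9 kcal/mol: a difference of 9.5 kcal/mol, and the fluoro member lies lower.

The methyl member's reaction energy in free energy amounts to -42.3 kcal/mol, the fluoro member's to -51.9 kcal/mol; the difference comes to 9.6 kcal/mol, and the lower value belongs to the fluoro member.

Run the fluoro member's reaction forwards and the methyl member's backwards, on paper: the energy of that exchange is the fluoro member's reaction energy less the methyl member's.

The methyl member's reaction energy shifts by +18.1 kcal/mol between electronic energy and free energy; the fluoro member's shifts by +18.0 kcal/mol; the difference was -9.5 kcal/mol and becomes -9.6 kcal/mol: a change of 0.1 kcal/mol.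

The count for this class covers 196 pairs built from 175 reactions: a reaction energy shifts by 17.9 kcal/mol in the median, a difference by 0.4 kcal/mol (sizes only); eight in ten differences change by 0.8 kcal/mol at most; for the 136 pairs that can be ranked in electronic energy, the ranking in free energy is the same in 121, reversed in none and too close to call in 15; this pair was itself counted for the class.

For one more pair from the class, the difference in electronic energy is kept as the estimate in free energy, with 0.8 kcal/mol either way covering eight cases out of ten; of the 136 ranked pairs the ranking survives in 121; single reaction energies are shifted at least twice as much, 17.9 kcal/mol against 0.4 kcal/mol in the median; the counts compare one setting with the other and give no verdict on the harmonic treatment.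

This pair's own difference changes by 0.1 kcal/mol between the two settings, within the rule's 0.8 kcal/mol; the fluoro member stays the lower member, in electronic energy and in free energy.

How often such an estimate holds was counted on some computed cases of the class; for further cases it may hold less often.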